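At the reactant end of the path the step is drawn as `C[C:8]1(C)[C:3](c2ccoc2)=[CH:4][CH2:9][S:5]1(=O)=O>>C[C:8](C)=[C:3](c1ccoc1)[CH:4]=[CH2:9].O=[S:5]=O`. The reactant, `C[C:8]1(C)[C:3](c2ccoc2)=[CH:4][CH2:9][S:5]1(=O)=O`, holds one five-membered ring with sulfur in it. Around that ring the atoms run S5, C8, C3, C4, C9 and back to S5. S5 carries two oxygens, each drawn with a double bond, and is joined to the two carbons C8 and C9. C8 bears two methyl groups and no hydrogen. C3 bears a furan ring and has its double bond to C4. C4 carries one hydrogen, and C9 is a methylene group with two hydrogens.

The step drawn here, read from left to right, is a cheletropic loss of sulfur dioxide from a 3-sulfolene to a diene.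

Read off the two sides of the drawing, two bonds break: C8-S5 and C9-S5. On the product side the drawing shows `[CH2:9]=[CH:4][C:3](=[C:8](C)C)c1ccoc1` and `O=[S:5]=O`. S5 leaves with its two oxygens, and the four carbons C8, C3, C4 and C9 remain as an open chain. In that chain C8-C3 rises to a double bond, C4-C9 rises to a double bond, and C3-C4 drops to a single bond. C3 keeps its furan ring, and C8 keeps its two methyl groups.

Energies and bond orders enter from here on, and both need their terms. Unless the sentence names something else, read every energy as electronic energy at B3LYP-D3(BJ)/def2-SVP in the gas phase and every barrier as measured from the minimum at the reactant end of the path. The charges are IAO charges and the bond orders are of Wiberg's kind, in the IAO basis.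

How long are C8-S5 and C9-S5 at the top of the climb, and what bond orders do they have there? In the calculation, the point at 48% of the stretch of the path in which the bonds change has an electronic energy at B3LYP-D3(BJ)/def2-SVP in the gas phase of 22.5 kcal/mol above the minimum at the reactant end of the path, with 2.25 Å for C8-S5 (bond order 0.36), 2.42 Å for C9-S5 (0.29).

How high is the barrier of the step? The calculation gives a 22.5 kcal/mol barrier in electronic energy above the minimum at the reactant end of the path at B3LYP-D3(BJ)/def2-SVP in the gas phase. Beside it stands a 36.1 kcal/mol barrier in electronic energy above the minimum at the reactant end of the path at ωB97M-V/def2-TZVP//B3LYP-D3(BJ)/def2-SVP in the gas phase.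

Where does the transition state lie? On the computed path, 48% of the stretch of the path in which the bonds change lies before the transition state.

And how far have the two breaking bonds come at that point? Early or late is judged here by the bond orders: on average the two breaking bonds have come 57% of their way at the transition state (early under 40%, late over 60%), which makes it central; the place on the way, in per cent of the stretch, is a second measure. Along the path the bonds change in one stage.

What is left of C8-S5 and C9-S5 where the stretch of bond change closes? For the computed path, the point at 100% of the stretch of the path in which the bonds change has an electronic energy at B3LYP-D3(BJ)/def2-SVP in the gas phase of 11.8 kcal/mol above the minimum at the reactant end of the path, with 2.71 Å for C8-S5 (bond order 0.09), 2.97 Å for C9-S5 (0.04). From the point at 100% of that stretch the energy has 8.8 kcal/mol yet to fall to the minimum at the product end of the path. The step carries a reaction energy of 3.0 kcal/mol in electronic energy between the minima at the two ends of the path at B3LYP-D3(BJ)/def2-SVP in the gas phase. This step's reaction energy is better taken from ωB97M-V/def2-TZVP, which on the same geometries gives +15.3 kcal/mol.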